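In `CCC[C:2]#[N+:7][S-:6].[CH2:4]=[CH2:8]>>CCC[C:2]1=[N:7][S:6][CH2:8][CH2:4]1`, a propyl group is the only substituent on C2. Its neighbour N7, with a formal positive charge, links C2 to S6, the end of the chain, which has a formal negative charge. On the other partner, C4 and C8 are methylene ends that carry hydrogens alone.

What has to change in the drawing? C2-C4 forms and S6-C8 forms, C4-C8 drops to a single bond, and C2-N7, drawn triple on the left, is drawn double on the right. C2, N7, S6, C8 and C4 then make up a ring of five atoms. The step drawn here, read from left to right, is a 1,3-dipolar cycloaddition of a nitrile sulfide to an alkene.

Where do the structures of this path come from? The saddle point and the minima on both sides were optimised at B3LYP-D3(BJ)/def2-SVP in gas phase, and every other level named below is a single point on those geometries. Two questions are then open: how high is the barrier at the level of the geometries, and how far does the number differ from level to level? Unless something else is named, an energy here is an electronic energy at B3LYP-D3(BJ)/def2-SVP in the gas phase, and a barrier is counted from the separated molecules.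

Take the level of the geometries. The calculation gives the step a barrier in electronic energy above the separated molecules at B3LYP-D3(BJ)/def2-SVP in the gas phase that comes to 4.1 kcal/mol. The two sides of the drawing are separated by a reaction energy of -44.9 kcal/mol in electronic energy between the separate, relaxed molecules of the two sides at B3LYP-D3(BJ)/def2-SVP in the gas phase.

What does M06-2X/def2-TZVP make of the same saddle point? Here the step has a barrier in electronic energy above the separated molecules at M06-2X/def2-TZVP//B3LYP-D3(BJ)/def2-SVP in the gas phase that comes to 9.4 kcal/mol. For the ring product, the single points yield a reaction energy of -46.2 kcal/mol in electronic energy between the separate, relaxed molecules of the two sides at M06-2X/def2-TZVP//B3LYP-D3(BJ)/def2-SVP in the gas phase. How large is the shift against the level of the geometries? In electronic energy in the gas phase, the change from B3LYP-D3(BJ)/def2-SVP to M06-2X/def2-TZVP//B3LYP-D3(BJ)/def2-SVP raises the barrier, counted from the separated molecules, by 5.3 kcal/mol.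

Next comes another functional with the same basis set: what does ωB97M-V/def2-TZVP make of the saddle point? The saddle point now stands at a barrier in electronic energy above the separated molecules at ωB97M-V/def2-TZVP//B3LYP-D3(BJ)/def2-SVP in the gas phase that comes to 8.5 kcal/mol. The ring product comes with a reaction energy of -51.2 kcal/mol in electronic energy between the separate, relaxed molecules of the two sides at ωB97M-V/def2-TZVP//B3LYP-D3(BJ)/def2-SVP in the gas phase. And the shift? In electronic energy in the gas phase, the change from B3LYP-D3(BJ)/def2-SVP to ωB97M-V/def2-TZVP//B3LYP-D3(BJ)/def2-SVP raises the barrier, counted from the separated molecules, by 4.4 kcal/mol.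

Two levels remain, with one functional and two different basis sets. What does ωB97X-D/def2-SVP make of the saddle point? The step is assigned a barrier in electronic energy above the separated molecules at ωB97X-D/def2-SVP//B3LYP-D3(BJ)/def2-SVP in the gas phase that comes to 7.6 kcal/mol, along with a reaction energy of -51.2 kcal/mol in electronic energy between the separate, relaxed molecules of the two sides at ωB97X-D/def2-SVP//B3LYP-D3(BJ)/def2-SVP in the gas phase. And the shift here? In electronic energy in the gas phase, the change from B3LYP-D3(BJ)/def2-SVP to ωB97X-D/def2-SVP//B3LYP-D3(BJ)/def2-SVP raises the barrier, counted from the separated molecules, by 3.5 kcal/mol.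

What does ωB97X-D/6-311+G(d,p) make of it? The saddle point has a barrier in electronic energy above the separated molecules at ωB97X-D/6-311+G(d,p)//B3LYP-D3(BJ)/def2-SVP in the gas phase that comes to 9.1 kcal/mol, and the ring product has a reaction energy of -48.7 kcal/mol in electronic energy between the separate, relaxed molecules of the two sides at ωB97X-D/6-311+G(d,p)//B3LYP-D3(BJ)/def2-SVP in the gas phase. How large is this last shift? In electronic energy in the gas phase, the change from B3LYP-D3(BJ)/def2-SVP to ωB97X-D/6-311+G(d,p)//B3LYP-D3(BJ)/def2-SVP raises the barrier, counted from the separated molecules, by 5.1 kcal/mol.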